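`O=[C:5]1[O:9][C@H:4]2[CH:8]=[CH:1][C@:7]1(Cl)[C:2](c1cccs1)=[CH:10]2>>O=[C:5]=[O:9].Cl[c:7]1[cH:1][cH:8][cH:4][cH:10][c:2]1-c1cccs1`

`C[C@:7]12[CH:1]=[CH:8][C@H:4]([O:9][C:5]1=O)[CH:10]=[C:2]2c1cccs1>>C[c:7]1[cH:1][cH:8][cH:4][cH:10][c:2]1-c1cccs1.O=[C:5]=[O:9]`

The two reactions shown share their class: either one, taken from left to right as drawn, is a retro-Diels-Alder loss of carbon dioxide from the bicyclic adduct of a 2-pyrone and an alkyne.

The single change between the two structures is the group on C7: a chlorine atom in the chloro member, a methyl group in the methyl member. On the left-hand side of each reaction stands one bicyclic molecule with C4 and C7 as its bridgeheads. Three bridges join these two atoms: the alkene C1-C8, the alkene C2-C10, and an ester bridge of C5 and O9, in which C5 is bonded to C7 and carries a carbonyl oxygen, and O9 is bonded to C4. C2 carries a thiophene ring, and C4 carries a hydrogen. On the right-hand side stand two molecules: carbon dioxide, built from C5, O9 and the carbonyl oxygen, and a benzene ring of C7, C1, C8, C4, C10 and C2. The bonds C7-C5 and C4-O9 are gone on the right, and no pair of atoms unbonded on the left is bonded there. O9-C5 rises to a double bond. In the ring, C7-C1, C7-C2, C8-C4 and C4-C10, drawn single on the left, gain double-bond character, while C1-C8 and C2-C10, drawn double on the left, become bonds of the benzene ring. On the left, the changed group stands on C7, an atom whose bond breaks. On the right, it stands on the ring carbon C7, next to C2 and its thiophene ring.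

Reactants and products keep the structures optimised at B3LYP-D3(BJ)/def2-SVP, at whichever level their energy is computed; the four reaction energies are electronic energies, computed for the gas phase; which member has the lower, that is the more negative, reaction energy is said only for differences above 1.0 kcal/mol; one definition serves both members: right-hand side less left-hand side, taken between the separate, relaxed molecules of the two sides.

At B3LYP/def2-SVP, -57.3 kcal/mol is computed as the reaction energy of the chloro member, -53.1 kcal/mol as that of the methyl member: a difference of 4.2 kcal/mol, and the chloro member lies lower.

Taken at B3LYP-D3(BJ)/def2-SVP, the reaction energy is -51.2 kcal/mol in the chloro member's case and -46.9 kcal/mol in the methyl member's; the chloro member's reaction energy is the lower of the two, by 4.3 kcal/mol.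

Subtracting the chloro member's reaction energy from the methyl member's gives the energy of a formal exchange: the methyl member's reaction forwards, the chloro member's backwards.

Between B3LYP/def2-SVP and B3LYP-D3(BJ)/def2-SVP the shifts in reaction energy are +6.1 kcal/mol for the chloro member, +6.2 kcal/mol for the methyl member; the difference between the two changes by 0.1 kcal/mol, from +4.2 kcal/mol to +4.3 kcal/mol.

The count for this class covers 329 pairs built from 247 reactions: the median shift of a reaction energy is 5.8 kcal/mol in size, the median change of a difference 0.2 kcal/mol; eight in ten differences change by 0.4 kcal/mol or less; a lower member can be named at B3LYP/def2-SVP in 251 pairs: at B3LYP-D3(BJ)/def2-SVP the same member is lower in 239, the other in none, and the call is too close in 12; this pair is one of the pairs counted for the class.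

For one more pair from the class, take the difference as it stands at B3LYP/def2-SVP and use that value at B3LYP-D3(BJ)/def2-SVP: eight pairs out of ten stay within 0.4 kcal/mol; the lower member stays the lower in 239 of 251 pairs that can be ranked; a difference changes by 0.2 kcal/mol in the median, a reaction energy on its own shifts by 5.8 kcal/mol: at least twice as much; what is measured is the change of level, not the error of either level.

This pair: a change of 0.1 kcal/mol in the difference, within the 0.4 kcal/mol that covers eight pairs in ten; the ranking is the same both times: the chloro member lies lower at B3LYP/def2-SVP and at B3LYP-D3(BJ)/def2-SVP.

How often such an estimate holds was counted on some computed cases of the class; for further cases it may hold less often.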